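`COC(=O)[c:4]1[cH:1][cH:3]o[cH:7]1.FC[CH:8]=[O:5]`

I start with what is drawn. The ester group sits on C4, and C4 is bonded to C7. C7 and C3 are the two ring carbons bonded to the ring oxygen of the furan. The aldehyde partner has C8 double-bonded to O5, and C8 carries a fluoromethyl group. The step reads `COC(=O)[c:4]1[cH:1][cH:3]o[cH:7]1.FC[CH:8]=[O:5]>>COC(=O)[C:4]1=[CH:1][C@@H:3]2O[C@H:7]1[C@@H:8](CF)[O:5]2`. The step drawn here, read from left to right, is a hetero-Diels-Alder reaction of a diene with a heterodienophile.

Two bonds form: C7-C8 and C3-O5. C4-C1 rises to a double bond. C7-C4, C1-C3 and C8-O5 each drop to a single bond. The transition state is exo, and the reacting atoms form a ring of six atoms.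

Now the height of the climb. The forecaster reasoned that the ester group would make the furan a poorer diene toward this partner. It thought the fluoromethyl group would help the carbon-carbon bond only a little. The forecaster expected a carbonyl partner to react sluggishly because its pi bond was strong. For the overall step, a mild driving force would be the forecaster's pick. It judged that the lost ring stabilisation and the lost carbonyl pi bond would leave the products slightly below the separated molecules.

I need a number now, and what follows is electronic energy at ωB97M-V/def2-TZVP on geometries from B3LYP-D3(BJ)/def2-SVP in the gas phase, with each barrier counted from the separated molecules, wherever nothing else is named. The calculation gives a 22.5 kcal/mol barrier in electronic energy above the separated molecules at ωB97M-V/def2-TZVP//B3LYP-D3(BJ)/def2-SVP in the gas phase. As to the height of the saddle point, the blind forecast of 27.0 kcal/mol for the barrier in electronic energy above the separated molecules at ωB97M-V/def2-TZVP//B3LYP-D3(BJ)/def2-SVP in the gas phase came out 4.5 kcal/mol too high.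

Next I ask where the count starts. The two partners can also sit together in a complex. The same saddle point then has a 26.5 kcal/mol barrier in electronic energy above the complex of the two partners at ωB97M-V/def2-TZVP//B3LYP-D3(BJ)/def2-SVP in the gas phase. I look at the gap between the two zeros on its own, on the method that made the geometries. Counted from the complex of the two partners the barrier in electronic energy at B3LYP-D3(BJ)/def2-SVP in the gas phase is 6.5 kcal/mol higher than counted from the separated molecules. Keep basis-set superposition in mind: with a double-zeta basis, partners that sit close use each other's basis functions, so the complex and the saddle point both come out a few kcal/mol too low relative to the separated molecules.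

Now I hold the geometries still and change the method. Side by side, with the saddle point and the minima on both sides kept as optimised at B3LYP-D3(BJ)/def2-SVP, the barrier in electronic energy above the separated molecules in the gas phase comes to 19.5 kcal/mol at B3LYP-D3(BJ)/def2-SVP, 24.5 kcal/mol at B3LYP/6-31G(d), 23.7 kcal/mol at B3LYP-D3(BJ)/def2-TZVP, 16.0 kcal/mol at PBE0-D3(BJ)/def2-SVP and 22.5 kcal/mol at ωB97M-V/def2-TZVP. I take the shifts one at a time. With B3LYP-D3(BJ)/def2-SVP as the reference, B3LYP/6-31G(d)//B3LYP-D3(BJ)/def2-SVP gives a barrier, counted from the separated molecules, that is 5.0 kcal/mol higher, in electronic energy in the gas phase. Next, with B3LYP-D3(BJ)/def2-SVP as the reference, B3LYP-D3(BJ)/def2-TZVP//B3LYP-D3(BJ)/def2-SVP gives a barrier, counted from the separated molecules, that is 4.2 kcal/mol higher, in electronic energy in the gas phase. Then, with B3LYP-D3(BJ)/def2-SVP as the reference, PBE0-D3(BJ)/def2-SVP//B3LYP-D3(BJ)/def2-SVP gives a barrier, counted from the separated molecules, that is 3.5 kcal/mol lower, in electronic energy in the gas phase.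

Last comes the medium. At B3LYP-D3(BJ)/def2-SVP, in electronic energy, a conductor-like polarizable continuum model of acetonitrile in place of the gas phase moves the barrier, counted from the separated molecules, by 0.9 kcal/mol: the two values count as about the same. Likewise, at B3LYP-D3(BJ)/def2-SVP, in electronic energy, the SMD (solvation model based on density) continuum model of acetonitrile in place of the gas phase moves the barrier, counted from the separated molecules, by 0.3 kcal/mol: the two values count as about the same. Then toluene: at B3LYP-D3(BJ)/def2-SVP, in electronic energy, a conductor-like polarizable continuum model of toluene in place of the gas phase moves the barrier, counted from the separated molecules, by 0.5 kcal/mol: the two values count as about the same. Finally, at B3LYP-D3(BJ)/def2-SVP, in electronic energy, the SMD (solvation model based on density) continuum model of toluene in place of the gas phase moves the barrier, counted from the separated molecules, by 0.2 kcal/mol: the two values count as about the same.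

I turn to where the step leads. I start with a reaction energy of 8.5 kcal/mol in electronic energy between the minima at the two ends of the path at B3LYP-D3(BJ)/def2-SVP in the gas phase. I add a reaction energy of 2.9 kcal/mol in electronic energy between the minima at the two ends of the path at ωB97M-V/def2-TZVP//B3LYP-D3(BJ)/def2-SVP in the gas phase. I then take a reaction energy of -1.1 kcal/mol in electronic energy between the separate, relaxed molecules of the two sides at ωB97M-V/def2-TZVP//B3LYP-D3(BJ)/def2-SVP in the gas phase. The blind forecast of -4.0 kcal/mol for the reaction energy in electronic energy between the separate, relaxed molecules of the two sides at ωB97M-V/def2-TZVP//B3LYP-D3(BJ)/def2-SVP in the gas phase came out 2.9 kcal/mol too low.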